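`C1COC([C:1]#[N+:5][S-:2])O1.FC(F)(F)[C:7]#[N:9]`

One group is exchanged between these two reactions: the group on C7. In one member it is trifluoromethyl, in the other 1,3-dioxolan-2-yl, and nothing else in the structures differs. The trifluoromethyl member is drawn as `C1COC([C:1]#[N+:5][S-:2])O1.FC(F)(F)[C:7]#[N:9]>>FC(F)(F)[c:7]1[s:2][n:5][c:1](C2OCCO2)[n:9]1`, the 1,3-dioxolan-2-yl member as `C1COC([C:1]#[N+:5][S-:2])O1.C1COC([C:7]#[N:9])O1>>C1COC([c:1]2[n:5][s:2][c:7](C3OCCO3)[n:9]2)O1`.

Where does the exchanged group sit relative to the reacting atoms? Both members start from `[S-:2][N+:5]#[C:1]C1OCCO1`, a chain of C1, N5 and S2 with a 1,3-dioxolan-2-yl group on C1. The second molecule is `[N:9]#[C:7]C(F)(F)F` in one member and `[N:9]#[C:7]C1OCCO1` in the other, each a cyano group with C7 triple-bonded to N9. S2 is the end of the one chain and N9 the end of the other, so a ring can close across the two molecules. S2-C7 forms, and C1-N9 forms in the same step. The exchanged group therefore stands directly on an atom that gains a bond, and it stays on that atom in the ring.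

Three questions are open. Does the group on C7 change the barrier? Does it change the transition state? And does it change where the step ends?

The barrier comes first, and for the energies of this text, unless something else is named, an energy here is an electronic energy at ωB97M-V/def2-TZVP on geometries from B3LYP-D3(BJ)/def2-SVP in the gas phase and a barrier is counted from the separated molecules. Going from the 1,3-dioxolan-2-yl member to the trifluoromethyl member lowers the barrier in electronic energy above the separated molecules at ωB97M-V/def2-TZVP//B3LYP-D3(BJ)/def2-SVP in the gas phase by 2.3 kcal/mol, from 2.3 kcal/mol to 0.0 kcal/mol.

Now the transition states, each member looked at for itself. For the progress of the bonds, by bond order is meant the Wiberg bond order in the IAO basis, at B3LYP-D3(BJ)/def2-SVP. On the position along the path, the transition state is early in both members.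

The bond to ask about next is S2-C7, which forms on the carbon that carries the exchanged group. How long is it in each member, and how far has it come? Then the same for C1-N9, whose nitrogen is bonded to C7. The two members are about the same in the C1-N9 distance, the S2-C7 distance, the share of its change in bond order that C1-N9 has made and the share of its change in bond order that S2-C7 has made, all at the transition state.

The step ends in a ring that holds S2, N5, C1, N9 and C7: `FC(F)(F)c1nc(C2OCCO2)ns1` for the trifluoromethyl member and `C1COC(c2nsc(C3OCCO3)n2)O1` for the 1,3-dioxolan-2-yl member. How do the two ends of the step compare? The reaction energy in electronic energy between the separate, relaxed molecules of the two sides at ωB97M-V/def2-TZVP//B3LYP-D3(BJ)/def2-SVP in the gas phase for the trifluoromethyl member, -68.4 kcal/mol, is lower than that for the 1,3-dioxolan-2-yl member, -63.6 kcal/mol.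

One thing remains: how do the two barriers stand at the level of the geometries? The barrier in electronic energy above the separated molecules at B3LYP-D3(BJ)/def2-SVP in the gas phase for the 1,3-dioxolan-2-yl member, -1.6 kcal/mol, is higher than that for the trifluoromethyl member, -3.2 kcal/mol.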